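Let me begin with what the forecaster had. It had the structures, the bonds that change, the level and the medium. It had no number of the calculation. I write the step down as drawn: `c1(ccc([c:8](n1)[Cl:6])C(=O)N1[C@@H](CC(=N1)c1ccc(OC)cc1)c1ccc(cc1)Cl)C.c1cn[n-:2]c1>>c1c(Cl)ccc([C@@H]2CC(=NN2C(c2[c:8](-[n:2]3cccn3)nc(cc2)C)=O)c2ccc(cc2)OC)c1.[Cl-:6]`. The drawing shows an attack of an anion at a halogen-bearing aromatic carbon.

I read the drawing. N2 of the pyrazolide carries the negative charge. C8 is a ring carbon, it bears Cl6, and it stands next to the ring nitrogen. C8-N2 forms. C8-Cl6 breaks. Chloride leaves.

Now the forecaster's line of thought, step by step. The forecaster reasoned that C8 was well activated. It thought the neighbouring ring nitrogen could take up negative charge during the addition. It thought the acyl group would help only in part. The forecaster expected the two partners to be strongly bound before any bond changed. It reasoned that much of their attraction would be spent at that stage. The barrier would then have to be climbed from a stabilised minimum. The forecaster argued that disturbing the ring would cost energy. It argued that giving up the contacts between the partners would cost energy too. The forecaster inferred a figure for the barrier from those two costs.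

The forecaster pictured C8 close to tetrahedral at the top. It expected the incoming nitrogen to be substantially bonded there. It expected the carbon-chlorine bond to be moderately stretched. The forecaster judged the transition state to be somewhat early. The new bond should then be slightly longer than a finished one. The forecaster guessed a length for each of the two bonds.

Now I turn to the calculation. The neural network potential OrbMol v2 gave energies and coordinates. Gas-phase electronic energy is meant, counted from the complex of both partners.

First the height. The climb comes out as a barrier of 14.9 kcal/mol. The blind guess of 14.0 kcal/mol for the barrier ended up 0.9 kcal/mol too low. For the step as a whole I note a reaction energy of -26.3 kcal/mol between the minima at either end, where the products remain together as one complex. One arrangement and conformer of the partners was followed, and a lower one may exist.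

Now the bonds. GFN2-xTB supplied the Wiberg bond orders and the charges.

Take the new bond, C8-N2. I write down a C8-N2 distance of 1.43 Å at the product end. Beside it I set a C8-N2 distance of 1.89 Å at the saddle. The guess of 1.88 Å for C8-N2 was 0.01 Å too short. I also read C8-N2 with a bond order of 0.48.

Now the bond that breaks, C8-Cl6. I read C8-Cl6 with a bond order of 0.88. In the reactant I find C8-Cl6 at 1.74 Å at the path's start. Beside it I set a C8-Cl6 distance of 1.81 Å in the transition state. The guess of 2.00 Å for C8-Cl6 came out 0.19 Å too long. The potential was trained to match ωB97M-V with def2-TZVPD. A shift fitted to DFT on steps of this kind lowered the energy of the saddle point by three tenths of a kcal/mol.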